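`COC(=O)[C@:3]12[C@@H]3C[C@@H]3[C@H:1]([CH:5]=[CH:7]1)[O:4][C:6]2=O`

A methyl ester group sits on C3 and a cyclopropane ring stands next to both bridgehead atoms, C3 and C1, in the reaction as drawn: `COC(=O)[C@:3]12[C@@H]3C[C@@H]3[C@H:1]([CH:5]=[CH:7]1)[O:4][C:6]2=O>>COC(=O)[C:3]1=[CH:7][CH:5]=[CH:1][C@H]2C[C@H]21.O=[C:6]=[O:4]`. As drawn, from left to right, this step is a retro-Diels-Alder loss of carbon dioxide from the bicyclic adduct of a 2-pyrone and an alkene. In the reactant `COC(=O)[C@:3]12[CH:7]=[CH:5][C@H:1]([O:4][C:6]1=O)[C@H]1C[C@H]12`, C3 is a quaternary carbon: it carries the ester group, one cyclopropane carbon, the alkene carbon C7 and the lactone carbonyl carbon C6. C1 carries one hydrogen, the other cyclopropane carbon, the alkene carbon C5 and the ring oxygen O4. Three two-atom bridges join C3 and C1: the alkene carbons C7 and C5, the lactone unit of C6 and O4, and the two methine carbons of the cyclopropane, so every ring through both bridgeheads is six-membered. C6 also bears a carbonyl oxygen outside the rings, and O4 links C6 to C1. No bond of the cyclopropane ring or of the ester group changes in this step. Two bonds break: C3-C6 and C1-O4. Both belong to the lactone bridge, which becomes carbon dioxide, made up of C6, O4 and the carbonyl oxygen. O4-C6 rises to a double bond. C3-C7 rises to a double bond, and C5-C1 rises to a double bond, while C7-C5, the alkene of the reactant, drops to a single bond. What is new in the product `COC(=O)[C:3]1=[CH:7][CH:5]=[CH:1][C@H]2C[C@@H]12` is the conjugated diene across C3, C7, C5 and C1, within a six-membered carbocycle with the cyclopropane fused to it; C3 now bears the ester group on a ring double bond, and C1 bears hydrogen and no oxygen. Both barriers count from the reactant at its lowest located minimum, at B3LYP-D3(BJ)/def2-SVP in the gas phase, with geometries and harmonic frequencies of that level; in this class one molecule passes through the saddle point. Zero-point energy is what a molecule's vibrations keep at absolute zero; a barrier takes in its change from starting point to saddle point. The barrier goes from 19.8 kcal/mol in electronic energy to 17.6 kcal/mol with zero-point energy: by -2.2 kcal/mol. 59 reactions counted for the class: a median correction of -2.7 kcal/mol, four in five between -2.8 kcal/mol and -2.5 kcal/mol. What to try on a further reaction of the class: take off 2.7 kcal/mol, allow a margin of 0.2 kcal/mol; at least four cases in five stayed inside that. What the median correction gives here, 17.1 kcal/mol, misses the computed 17.6 kcal/mol by 0.5 kcal/mol: outside the margin.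

How often such an estimate holds was counted on some computed cases of the class; for further cases it may hold less often.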